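`[CH2:7]=[CH:3][CH:6]=[CH2:2].CN(C)C(=O)[CH:8]=[CH2:4]`

Look at the ring of atoms in which the bonds change. At the saddle point six carbons make it up: C7, C3, C6 and C2 of the diene `[CH2:7]=[CH:3][CH:6]=[CH2:2]`, and C8 and C4 of its partner `CN(C)C(=O)[CH:8]=[CH2:4]`, which carries a dimethylamide group on C8. What has to happen? C7-C4 forms and C2-C8 forms, and these two new bonds join the ends of the diene to the two alkene carbons. C7-C3 drops to a single bond, C6-C2 drops to a single bond and C4-C8 drops to a single bond, while C3-C6 rises to a double bond. The result is `CN(C)C(=O)[C@@H:8]1[CH2:2][CH:6]=[CH:3][CH2:7][CH2:4]1`, with the amide group still on C8. The diene reacts in its s-cis shape, and the transition state is the exo one.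

You now have the step. How high is its barrier, and how does that number move when the level is changed? The geometries were found at B3LYP-D3(BJ)/def2-SVP; every other level is a single point on those geometries. One convention before any number: what follows is electronic energy at B3LYP-D3(BJ)/def2-SVP in the gas phase wherever nothing else is named, with each barrier counted from the separated molecules.

For the geometry's own level the calculation gives a barrier of 9.9 kcal/mol in electronic energy above the separated molecules at B3LYP-D3(BJ)/def2-SVP in the gas phase. Keep the name of the level and change the basis set, and the calculation gives a barrier of 13.7 kcal/mol in electronic energy above the separated molecules at B3LYP-D3(BJ)/def2-TZVP//B3LYP-D3(BJ)/def2-SVP in the gas phase. What of the other names? Next in line the calculation gives a barrier of 12.5 kcal/mol in electronic energy above the separated molecules at M06-2X/def2-SVP//B3LYP-D3(BJ)/def2-SVP in the gas phase. After it the calculation gives a barrier of 13.8 kcal/mol in electronic energy above the separated molecules at ωB97X-D/def2-SVP//B3LYP-D3(BJ)/def2-SVP in the gas phase. The remaining level yields a barrier of 16.4 kcal/mol in electronic energy above the separated molecules at ωB97M-V/def2-TZVP//B3LYP-D3(BJ)/def2-SVP in the gas phase.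

Now the reaction energies, in the same order. You start with what the calculation gives for the geometry's own level, a -46.6 kcal/mol reaction energy in electronic energy between the separate, relaxed molecules of the two sides at B3LYP-D3(BJ)/def2-SVP in the gas phase. Then comes a -39.0 kcal/mol reaction energy in electronic energy between the separate, relaxed molecules of the two sides at B3LYP-D3(BJ)/def2-TZVP//B3LYP-D3(BJ)/def2-SVP in the gas phase. The calculation then gives a -51.5 kcal/mol reaction energy in electronic energy between the separate, relaxed molecules of the two sides at M06-2X/def2-SVP//B3LYP-D3(BJ)/def2-SVP in the gas phase. It gives next a -54.4 kcal/mol reaction energy in electronic energy between the separate, relaxed molecules of the two sides at ωB97X-D/def2-SVP//B3LYP-D3(BJ)/def2-SVP in the gas phase. It closes the row with a -47.3 kcal/mol reaction energy in electronic energy between the separate, relaxed molecules of the two sides at ωB97M-V/def2-TZVP//B3LYP-D3(BJ)/def2-SVP in the gas phase.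

How much does each change of level move the barrier? Go through them once again in the calculation's results. Set against B3LYP-D3(BJ)/def2-SVP, B3LYP-D3(BJ)/def2-TZVP//B3LYP-D3(BJ)/def2-SVP raises the barrier, counted from the separated molecules, by 3.7 kcal/mol, both in electronic energy in the gas phase. Set against B3LYP-D3(BJ)/def2-SVP, M06-2X/def2-SVP//B3LYP-D3(BJ)/def2-SVP raises the barrier, counted from the separated molecules, by 2.6 kcal/mol, both in electronic energy in the gas phase. Set against B3LYP-D3(BJ)/def2-SVP, ωB97X-D/def2-SVP//B3LYP-D3(BJ)/def2-SVP raises the barrier, counted from the separated molecules, by 3.9 kcal/mol, both in electronic energy in the gas phase. Set against B3LYP-D3(BJ)/def2-SVP, ωB97M-V/def2-TZVP//B3LYP-D3(BJ)/def2-SVP raises the barrier, counted from the separated molecules, by 6.5 kcal/mol, both in electronic energy in the gas phase.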